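Start with the groups on the reacting atoms, as drawn: `C[N:5](O)[C@@:9](C)(O)[C@@H:1](C)[OH:6]>>C[N:5](O)[C@@H:1](C)[C:9](C)(O)[OH:6]`. A carbon-nitrogen bond forms, a carbon-oxygen bond forms, a carbon-nitrogen bond breaks and a carbon-oxygen bond breaks: this pattern the step shares with the other members of its class, steps that start from one molecule, all from two public data sets, all recomputed alike. Membership goes by the changing bonds and by which of them share an atom, not by what else the molecule bears; the largest member has 10 non-hydrogen atoms. Read as a whole, the reactant is a diol on adjacent carbons, with the nitrogen group on the carbon that carries a methyl group and no hydrogen. Both changing carbons are stereocentres in the reactant, and they are neighbours, joined by one bond. C9 bears a methyl group, a hydroxy group and N5, so one carbon carries both oxygen and nitrogen. N5 itself has a methyl group and a hydroxy group of its own. C1, next door, bears a hydrogen, a methyl group and the hydroxy oxygen O6. C9-N5 breaks and C1-O6 breaks, while C1-N5 forms and C9-O6 forms: nitrogen and oxygen trade carbons. At the saddle point C1, N5, C9 and O6 make up a ring of four atoms. In the product C1 bears N5 in place of O6, and C9 bears two hydroxy groups, O6 among them, which makes it a geminal diol carbon and no longer a stereocentre. Electronic energies in the gas phase, barriers from the minimum at the reactant end of the path; both levels on geometries from B3LYP-D3(BJ)/def2-SVP. This step's barrier reads 91.9 kcal/mol at M06-2X/def2-TZVP and 87.5 kcal/mol at ωB97M-V/def2-TZVP, a move by -4.4 kcal/mol. For that change the class's median is -2.1 kcal/mol over 107 steps computed alike; eight of ten lie between -3.6 kcal/mol and -0.8 kcal/mol; this step lies under the lower end of that span. Take the barrier at M06-2X/def2-TZVP of a next step computed alike and add the median of its class; the barrier at ωB97M-V/def2-TZVP should lie within 1.5 kcal/mol of that: the sum lay that near in eight of ten or more of the steps counted. 4.4 kcal/mol is this step's miss with nothing added, 2.3 kcal/mol its miss with the median added (91.9 kcal/mol gives 89.8 kcal/mol, against 87.5 kcal/mol at ωB97M-V/def2-TZVP); the second is outside the allowance. This step belongs to the 107 steps counted.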